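Let us begin with the reacting atoms as drawn, and with what sits on them. In `O[C:1](O)=[O:8]`, carbonic acid, the carbon C1 carries two hydroxyl groups and a double bond to O8, so all three of its neighbours are oxygens. In `C[C:4](=O)[NH2:7]`, acetamide, the carbon C4 has three different neighbours: a methyl group, a doubly bonded oxygen and the amino group with N7. The whole step reads `O[C:1](O)=[O:8].C[C:4](=O)[NH2:7]>>C[C:4](=O)[O:8][C:1](O)(O)[NH2:7]`. A class means here the same pattern of bonds that form, break or change their order, between the same elements; its members are steps of two public data sets, computed anew.

So what has to change between these two molecules? Go through the two sides label by label, and you can read it off. Where does the nitrogen go? N7 starts on C4 and ends on C1, so C4-N7 breaks and N7-C1 forms. And the oxygen? O8 starts on C1 alone and ends on both carbons, so C4-O8 forms and C1-O8 drops to a single bond. Which atoms take part in these changes? There are four of them: C1, O8, C4 and N7. At the transition state they form a ring of four atoms. What stays as drawn? The two hydroxyl groups remain on C1, the methyl group and the doubly bonded oxygen remain on C4, and the amino group keeps both of its hydrogens.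

What is new in the product, `C[C:4](=O)[O:8][C:1]([NH2:7])(O)O`? O8 now bridges the two carbons. C4 bears O8 in place of the amino group, and C1 bears the amino group with N7 beside its two hydroxyl groups and O8.

Gas phase, electronic energies, barriers from the separated molecules; the geometries come from B3LYP-D3(BJ)/def2-SVP. This step's barrier is 44.0 kcal/mol at M06-2X/def2-TZVP and 43.2 kcal/mol at ωB97M-V/def2-TZVP: it moves by -0.8 kcal/mol. In its class, 121 steps computed alike, the same change comes to -1.0 kcal/mol in the median and to between -2.4 kcal/mol and -0.1 kcal/mol in eight of ten: this step lies inside that span. For a next step of this class computed alike: add the class's median to the barrier at M06-2X/def2-TZVP and allow for 1.4 kcal/mol: in eight of ten or more of these steps the sum lay that near the barrier at ωB97M-V/def2-TZVP. On this step itself 44.0 kcal/mol with the median added gives 43.0 kcal/mol, 0.2 kcal/mol from the 43.2 kcal/mol at ωB97M-V/def2-TZVP: within that allowance; without the median added the miss is 0.8 kcal/mol; this step is itself among the 121 steps counted.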